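The bonds to be made and broken can be read straight off the drawn reaction, `C[CH:6](N)[C:1](C)(C)[C:9](=O)O>>C[C:6](N)=[C:1](C)C.O=[CH:9]O`. C9-H6 forms, C6-H6 breaks and C1-C9 breaks, while C1-C6 rises to a double bond. Look at what each carbon carries. C6 bears a methyl group, the amino group and H6. C1 bears two methyl groups and the acid carbon C9. So H6 moves from C6 onto C9, and C9 goes off with both its oxygens as `O=[CH:9]O`, while the rest of the molecule is `C[C:1](C)=[C:6](C)N`. At the saddle point the reacting atoms C1, C6, H6 and C9 form a ring of four atoms.

That saddle point and the minima on both sides were optimised at B3LYP-D3(BJ)/def2-SVP in the gas phase. Every other level here is a single point on those same structures: the atoms stay where that optimisation put them, and only the energy is worked out again. These levels are B3LYP/def2-SVP, M06-2X/def2-TZVP and ωB97M-V/def2-TZVP.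

When I meet a barrier in a paper, I have two plain questions. How high is the barrier for this step? And how far does that number differ from one level to the next?

The ground rules come ahead of any number: barriers are counted from the minimum at the reactant end of the path; unless something else is named they are given in electronic energy, in the gas phase, at B3LYP-D3(BJ)/def2-SVP. For H6 to make its move and C9 to come away, the optimised structures give a 67.2 kcal/mol barrier in electronic energy above the minimum at the reactant end of the path at B3LYP-D3(BJ)/def2-SVP in the gas phase. The first single point comes to a 67.3 kcal/mol barrier in electronic energy above the minimum at the reactant end of the path at B3LYP/def2-SVP//B3LYP-D3(BJ)/def2-SVP in the gas phase. The second one yields a 71.2 kcal/mol barrier in electronic energy above the minimum at the reactant end of the path at M06-2X/def2-TZVP//B3LYP-D3(BJ)/def2-SVP in the gas phase. The third stands at a 70.5 kcal/mol barrier in electronic energy above the minimum at the reactant end of the path at ωB97M-V/def2-TZVP//B3LYP-D3(BJ)/def2-SVP in the gas phase.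

Now the two ends of the path, the starting acid and the pair of products. The optimised structures carry a reaction energy of 16.8 kcal/mol in electronic energy between the minima at the two ends of the path at B3LYP-D3(BJ)/def2-SVP in the gas phase. The first single point has a reaction energy of 15.4 kcal/mol in electronic energy between the minima at the two ends of the path at B3LYP/def2-SVP//B3LYP-D3(BJ)/def2-SVP in the gas phase. The second has a reaction energy of 19.8 kcal/mol in electronic energy between the minima at the two ends of the path at M06-2X/def2-TZVP//B3LYP-D3(BJ)/def2-SVP in the gas phase. The third comes with a reaction energy of 20.8 kcal/mol in electronic energy between the minima at the two ends of the path at ωB97M-V/def2-TZVP//B3LYP-D3(BJ)/def2-SVP in the gas phase.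

What remains is the size of each shift in the barrier, taken in the same order. The dispersion term comes on its own: at B3LYP-D3(BJ)/def2-SVP, in electronic energy, the D3(BJ) dispersion term moves the barrier, counted from the minimum at the reactant end of the path, by 0.1 kcal/mol, which counts as about the same. Then the second single point: set against B3LYP-D3(BJ)/def2-SVP, M06-2X/def2-TZVP//B3LYP-D3(BJ)/def2-SVP raises the barrier, counted from the minimum at the reactant end of the path, by 4.1 kcal/mol, both in electronic energy in the gas phase. And for the third, set against B3LYP-D3(BJ)/def2-SVP, ωB97M-V/def2-TZVP//B3LYP-D3(BJ)/def2-SVP raises the barrier, counted from the minimum at the reactant end of the path, by 3.3 kcal/mol, both in electronic energy in the gas phase.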